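What has to happen to the bonds in `C[SiH:7](C)[O:5]/[CH:3]=[CH:1]\[CH:2]=[N:8]\C1OCCO1>>C[SiH:7](C)[N:8](C1OCCO1)/[CH:2]=[CH:1]\[CH:3]=[O:5]`?

N8-Si7 has to form and O5-Si7 has to break. The step drawn here, read from left to right, is a 1,5-shift of a silyl group from oxygen to nitrogen. The reactant is built on a chain of five atoms, O5, C3, C1, C2 and N8, with Si7 on O5 at one end. Read from O5, it is a silyl enol ether: O5 is singly bonded to C3, and C3 is double-bonded to C1. Read from N8, it is an imine: C2 is double-bonded to N8, and a single bond joins C2 to C1. Si7 bears two methyl groups and a hydrogen, and C1, C2 and C3 bear one hydrogen each. N8 also carries a saturated ring, attached through a carbon that stands between two oxygens. That ring has five members. In the product, N8 has three single bonds, to Si7, C2 and the ring carbon. C3-O5 rises to a double bond, which makes C3 an aldehyde carbon. C2-C1 rises to a double bond, while N8-C2 and C1-C3 each drop to a single bond.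

Gas phase, electronic energies, barriers from the reactant at its lowest located minimum; the geometries come from B3LYP-D3(BJ)/def2-SVP. This step's barrier is 6.3 kcal/mol at M06-2X/def2-TZVP and 5.2 kcal/mol at ωB97M-V/def2-TZVP: it moves by -1.1 kcal/mol. That move has a median of -1.2 kcal/mol in its class (64 steps computed alike) and runs from -1.8 kcal/mol to -0.7 kcal/mol in eight of ten: this step lies inside that span. For a next step of this class computed alike: add the class's median to the barrier at M06-2X/def2-TZVP and allow for 0.6 kcal/mol: in eight of ten or more of these steps the sum lay that near the barrier at ωB97M-V/def2-TZVP. With nothing added this step's barrier at M06-2X/def2-TZVP lies 1.1 kcal/mol from the one at ωB97M-V/def2-TZVP; the class's median brings it to 5.1 kcal/mol, which is 0.1 kcal/mol off: within the allowance. This step is itself among the 64 steps counted.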